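In `C[C:3]1=[CH:7][CH2:4][O:1][C:2](=O)[CH2:6]1>>C[C:3]([CH:7]=[CH2:4])=[CH2:6].O=[C:2]=[O:1]`, C6-C2 and C4-O1 have to break, while C6-C3, C7-C4 and O1-C2 each rise to a double bond and C3-C7 drops to a single bond. The step drawn here, read from left to right, is a retro-hetero-Diels-Alder loss of carbon dioxide from a 3,6-dihydro-2-pyranone to a diene.

What does the reactant consist of? The reactant `C[C:3]1=[CH:7][CH2:4][O:1][C:2](=O)[CH2:6]1` is one six-membered ring, with its atoms in the order C3, C7, C4, O1, C2, C6. O1 is the ring oxygen of the ester group. C2 is the carbonyl carbon of that group: it bears an exocyclic oxygen by a double bond and is joined to O1 and to C6.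

What sits at the other reacting atoms? C3 bears the methyl group, the one substituent on the ring, and has its double bond to C7. C7 bears one hydrogen. C4 and C6 are methylene carbons: C4 stands between C7 and O1, and C6 stands between C2 and C3.

Does any hydrogen change its carbon? None does: C7 bears one, and C4 and C6 bear two each, on both sides of the arrow.

Which atoms leave the ring, and what is new in the products? The two bonds that break both end on the pair O1 and C2, and that pair departs with the exocyclic oxygen as `O=[C:2]=[O:1]`, where C2 now bears two doubly bonded oxygens. The four remaining ring atoms and the methyl carbon make up the open-chain diene `[CH2:4]=[CH:7][C:3](=[CH2:6])C`, with C6 and C4 as its terminal methylene carbons and the methyl group on C3.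

On geometries from B3LYP-D3(BJ)/def2-SVP throughout: electronic energies in the gas phase, with barriers from the reactant at its lowest located minimum.

The barrier of this step: 39.7 kcal/mol at B3LYP/def2-SVP; 38.8 kcal/mol at B3LYP-D3(BJ)/def2-SVP; the move, -0.9 kcal/mol. Over 476 steps of the class, computed alike, that change has a median of -1.0 kcal/mol; its middle eight tenths run from -1.7 kcal/mol to -0.1 kcal/mol: this step lies inside that span. Add the class's median to a barrier at B3LYP/def2-SVP: in eight of ten or more of these steps the sum lay within 0.9 kcal/mol of the barrier at B3LYP-D3(BJ)/def2-SVP; on a next step of the class allow for as much. Tried on this step: 38.7 kcal/mol expected, 38.8 kcal/mol found at B3LYP-D3(BJ)/def2-SVP: off by 0.1 kcal/mol, inside the allowance.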